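What can be read off the drawing alone? The reactant is `CN[C@@H](C)C#N`, with labels `C[NH:1][C@@H:8](C)C#N`. C8 carries four things: a methyl group, a cyano group, the hydrogen H8 and the nitrogen N1. N1 in turn bears a methyl group and a hydrogen of its own. The product is `C[NH2+:1][C-:8](C)C#N`. In it N1 is drawn with a positive formal charge and C8 with a negative one, and the two charged atoms remain direct neighbours. Two bonds change. C8-H8 breaks. N1-H8 forms. The hydrogen therefore moves from one atom to the atom next door, and no second molecule takes part.

What would one expect from that much? The forecaster reasoned that H8 would have to pass over a bridged arrangement with C8 and N1, far from a linear transfer. It reasoned that the hydrogen would have nowhere else to go, so that the two bonds should change together. On the same ground the forecaster pictured a path in a single stage, through one transition state. The forecaster thought that the cyano group would spread the charge growing on C8, and that the methyl group on N1 would help the charge growing on nitrogen. It still expected the separation of charge without a surrounding medium to be costly. From this cost the forecaster inferred that the transition state should come late. The barrier it guessed would combine the price of the bridged passage with the price of charge separation, partly relieved by the cyano group.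

What has to be fixed ahead of any number? Two conventions. For the energies, the level is B3LYP-D3(BJ)/def2-SVP in the gas phase and the energies are given in electronic energy, unless something else is named; a barrier is counted from the minimum at the reactant end of the path. For the bonds, by bond order is meant the Wiberg bond order in the IAO basis, by charge the IAO charge.

Now the path itself, from the reactant end. Where does H8 stand while it is still held mainly by carbon, and what has that cost? 29% into the stretch of the path in which the bonds change, the electronic energy at B3LYP-D3(BJ)/def2-SVP in the gas phase stands at 59.0 kcal/mol above the minimum at the reactant end of the path; N1-H8 is 1.36 Å long (bond order 0.20), C8-H8 is 1.21 Å long (0.66).

The next thing to ask is where the top lies. In the calculation, the transition state lies at 57% of the stretch of the path in which the bonds change. How high is it? The climb comes out as a 69.4 kcal/mol barrier in electronic energy above the minimum at the reactant end of the path at B3LYP-D3(BJ)/def2-SVP in the gas phase. On the same geometries the second method returns a 71.6 kcal/mol barrier in electronic energy above the minimum at the reactant end of the path at ωB97M-V/def2-TZVP//B3LYP-D3(BJ)/def2-SVP in the gas phase. As to the height, the blind forecast of 55.0 kcal/mol for the barrier in electronic energy above the minimum at the reactant end of the path at B3LYP-D3(BJ)/def2-SVP in the gas phase lies 14.4 kcal/mol under the calculated value.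

What does the molecule look like beyond the top, on the product side? The thing to look at is again H8 and its two partners. 72% into the stretch of the path in which the bonds change, the electronic energy at B3LYP-D3(BJ)/def2-SVP in the gas phase stands at 67.2 kcal/mol above the minimum at the reactant end of the path; N1-H8 is 1.09 Å long (bond order 0.67), C8-H8 is 1.51 Å long (0.18).

Where does each bond cross its midpoint? For the bond to nitrogen, N1-H8 is half changed at 52% of the stretch of the path in which the bonds change. For the bond to carbon, C8-H8 is half changed at 48% of that stretch. Concerning the sequence, the blind forecast that the two bonds would change together along the path is left without a verdict here.

Two questions remain, the place of the top and the form of the path. On the place of the saddle point: the forecast that the transition state would be late holds: judged by how far the bond changes have come, the transition state is late. The forecast that the path would run in one stage holds: the path runs in one stage.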